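On seeing the two reactants, `C[C:6]#[N:4]` and `[H]/N=[C:3](/N)[N:7](C)C`, the forecaster thought of an insertion: the nitrile unit would have to wedge itself into the bond between C3 and the dimethylamino nitrogen N7. The product is `[H]/N=[C:3](N)\[C:6](C)=[N:4]/[N:7](C)C`, one molecule. As drawn, C3-C6 forms, N7-N4 forms and N7-C3 breaks, and the triple bond C6-N4 of the reactant is a double bond in the product. The four reacting atoms make up a ring of four at the transition state.

How high should the barrier be? The forecaster reasoned that a four-centre exchange of this kind would suffer from poor orbital overlap. It reasoned that nothing in the two molecules would make up for that. The forecaster argued that the lone pair on N7 would be delocalised into the neighbouring carbon-nitrogen double bond, and that this stabilisation would be given up when N7-C3 breaks. The nitrile was expected to bend strongly out of line. The forecaster judged the polarity to be mismatched as well: N7 would have to bond to a nitrogen that carries a lone pair, and C3 would have to bond to a carbon that the forecaster thought electrophilic. A weak nitrogen-nitrogen bond was expected to give back little energy. From all this the forecaster concluded that the barrier should be very high.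

What should the geometry look like? The forecaster pictured N7-C3 as substantially stretched, with the dimethylamino group expected to have considerable detached character. The forecaster thought C3 would then become carbene-like or cation-like and would bind the bent nitrile carbon. It reasoned that C3-C6 should therefore stand close to its final length.

Where should the transition state lie between the two sides? The forecaster argued that an energetically costly reaction, a largely broken old bond and a substantially formed carbon-carbon bond should place it near the product.

The energies are electronic energies at B3LYP-D3/TZVP in the gas phase, each side as the set optimised it, each molecule on its own: the energies and the saddle point come from the RGD1 data set, which assigned the saddle point to this reaction with a trained classifier and reports no path followed from it at a DFT level. Ours are the bond orders (Wiberg, IAO basis) and the IAO charges, at B3LYP-D3(BJ)/def2-SVP on the set's geometries.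

The new carbon-carbon bond comes up at once. The optimised saddle point has C3-C6 measuring 1.68 Å at the transition state, with a C3-C6 bond order of 0.66. On this distance, the forecast of 1.65 Å for C3-C6 was 0.03 Å too short, which counts as a hit.

The bond that breaks is the next question. The same structure has N7-C3 measuring 1.67 Å and an N7-C3 bond order of 0.69. The forecast of 2.05 Å for N7-C3 was 0.38 Å too long.

The remaining two ring bonds complete the geometry. The nitrogen-nitrogen contact appears as N7-N4 measuring 2.02 Å, with an N7-N4 bond order of 0.49, and the former triple bond shows a C6-N4 bond order of 2.10.

How far has each bond come? In shares of the change between reactant and product, C3-C6 has made 69% of its change in bond order, N7-N4 has made 47% of its change in bond order, and N7-C3 has made 39% of its change in bond order. C3-C6 is further along than N7-N4 at the transition state, and at the transition state, C3-C6 is further along than N7-C3. Over the set, the three forming and breaking bonds have made 52% of their change in bond order on average at the transition state. As to the place of the saddle point between the two sides, the blind forecast that the transition state would be late does not hold: this is a central transition state.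

The energies remain. Between the two sides the calculation gives a reaction energy that comes to 17.3 kcal/mol. For the way back there is a reverse barrier above the product that comes to 66.5 kcal/mol. In the forward direction the saddle point stands at a barrier above the separate reactants that comes to 83.8 kcal/mol. For that height, the blind forecast of 90.0 kcal/mol for the barrier was 6.2 kcal/mol too high.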